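`[N-:9]=[N+:3]=[O:7].COc1cccc(C[C:6]#[CH:5])c1`

Look at the bonds you have to make: O7-C5 and N9-C6 are the two new ones, and the drawing asks you to break none outright. Write the reaction out with its labels and keep it in front of you: `[N-:9]=[N+:3]=[O:7].COc1cccc(C[C:6]#[CH:5])c1>>COc1cccc(C[c:6]2[n:9][n:3][o:7][cH:5]2)c1`.

On the left you have `[N-:9]=[N+:3]=[O:7]`, a chain of three atoms with N3 in the middle. N3 carries the positive formal charge and N9, at one terminus, the negative one; O7 stands at the other terminus. The second partner is `COc1cccc(C[C:6]#[CH:5])c1`. Its triple bond joins C5, which bears a hydrogen, to C6, which bears a methylene group, and that methylene group leads to a benzene ring with a methoxy group in the meta position.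

Now trace the product, `COc1cccc(C[c:6]2[n:9][n:3][o:7][cH:5]2)c1`. Start at C6, step to N9, on to N3, on to O7, on to C5 and back to C6. Read the pairing off the labels: the oxygen end of the chain goes to the carbon with the hydrogen, and the nitrogen end goes to the carbon with the methylene group. The hydrogen stays on C5, and the methylene group stays on C6.

The step drawn here, read from left to right, is a 1,3-dipolar cycloaddition of nitrous oxide to an alkyne.

You need two conventions for what comes next. Unless the sentence names something else, read every energy as electronic energy at B3LYP-D3(BJ)/def2-SVP in the gas phase and every barrier as measured from the complex of the two partners. By bond order is meant the Wiberg bond order in the IAO basis, by charge the IAO charge.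

Now follow the path from the reactant end, and keep your eye on two pairs of atoms, O7 with C5 and N9 with C6: once 25% of the stretch of the path in which the bonds change lies behind, the electronic energy at B3LYP-D3(BJ)/def2-SVP in the gas phase has come to 28.6 kcal/mol above the complex of the two partners; O7-C5 measures 2.20 Å (bond order 0.21), N9-C6 measures 2.14 Å (0.26).

Where does the transition state lie? The transition state is reached at 33% of the stretch of the path in which the bonds change. And how high is it? The calculation gives a barrier of 29.6 kcal/mol at B3LYP-D3(BJ)/def2-SVP in the gas phase, in electronic energy, above the complex of the two partners. Beside it stands a barrier of 33.2 kcal/mol at ωB97M-V/def2-TZVP//B3LYP-D3(BJ)/def2-SVP in the gas phase, in electronic energy, above the complex of the two partners.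

How far have the two forming bonds come at the transition state? The two forming bonds have made 27% of their change in bond order at the transition state, on average: by that measure (under 40% early, over 60% late) it is early; where it lies on the way, in per cent of the stretch, is another measure. The path has a single stage.

And on the other side of the transition state, where do O7-C5 and N9-C6 stand? Once 97% of the stretch of the path in which the bonds change lies behind, the electronic energy at B3LYP-D3(BJ)/def2-SVP in the gas phase has come to 28.4 kcal/mol below the complex of the two partners; O7-C5 measures 1.43 Å (bond order 1.07), N9-C6 measures 1.44 Å (1.16).

At 97% of that stretch the path is not yet at its end: the energy there lies 11.0 kcal/mol above the minimum at the product end of the path. For the whole step, the calculation arrives at a reaction energy of -39.4 kcal/mol at B3LYP-D3(BJ)/def2-SVP in the gas phase, in electronic energy, between the minima at the two ends of the path.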